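Notes to self, from the drawing alone. In `O=[C:3]1[CH2:2][CH2:7][C@@H:5]1F>>O=[C:3]=[CH2:2].F[CH:5]=[CH2:7]` the fluorine atom sits on C5, and C3, bonded directly to C5, is the carbonyl carbon, which puts the fluorine alpha to the carbonyl group.

The step drawn here, read from left to right, is a [2+2] cycloreversion of a cyclobutanone to a ketene and an alkene.

The reactant `O=[C:3]1[CH2:2][CH2:7][C@@H:5]1F` is a cyclobutanone with one fluorine substituent. Its ring has four carbon atoms, and going round it they run C3, C2, C7, C5 and back to C3. C3 carries the oxygen by a double bond and has no hydrogen. C2 and C7 are the two methylene carbons, each with two hydrogens, and they are bonded to each other. C2 is the second ring neighbour of C3, and C7 is the second ring neighbour of C5. C5 bears the fluorine and one hydrogen, and it is the one stereocentre in the drawing.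

Four bonds change, all of them sides of the ring. C2-C7 breaks, and C5-C3 breaks: these are two opposite sides, and each joins a carbon of one product to a carbon of the other. C2-C3 rises to a double bond, and C7-C5 rises to a double bond: these are the two remaining sides. The bonds to oxygen, fluorine and hydrogen are the same on both sides of the drawing.

New on the right: the ring is gone, and two molecules stand in its place. The ketene `[CH2:2]=[C:3]=O` has C3 doubly bonded to both oxygen and C2. The alkene `[CH2:7]=[CH:5]F` has the new double bond between C5 and C7, with the fluorine on C5, which is no stereocentre now.

B3LYP-D3(BJ)/def2-SVP for energies, geometries and harmonic frequencies alike, an ideal gas at 298.15 K and 1 atm; in this class one molecule passes through the saddle point, and barriers count from the reactant at its lowest located minimum.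

Added here are the changes in zero-point energy and thermal enthalpy and the entropy term, which is minus the temperature times the change in entropy.

In electronic energy 52.3 kcal/mol, in free energy 49.6 kcal/mol: this reaction's correction comes to -2.7 kcal/mol.

The entropy term alone comes to -0.2 kcal/mol: a single molecule keeps its translation and nearly all its rotation on the way to the saddle point.

Over 44 counted reactions of the class: a median of -1.9 kcal/mol, -2.7 kcal/mol to -1.4 kcal/mol for four in five; here it lies at the lower end of that range.

What to try on a further reaction of the class: take off 1.9 kcal/mol, allow a margin of 0.8 kcal/mol; at least four cases in five stayed inside that.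

52.3 kcal/mol less 1.9 kcal/mol leaves 50.4 kcal/mol; computed: 49.6 kcal/mol; the gap, 0.8 kcal/mol, lies inside the margin.

How often such an estimate holds was counted on some computed cases of the class; for further cases it may hold less often.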